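What did the forecaster have in hand? Only the drawn reaction `C[c:6]1o[cH:8][n:1][c:9]1N>>C[C:6]12O[CH:8]1[N:1]=[C:9]2N`, the bonds that change, the method and the questions put to it. It saw no energy and no distance from the calculation.

What do the structures themselves say? The reactant `C[c:6]1o[cH:8][n:1][c:9]1N` is a five-membered ring in which C6 and C8 are both joined to the ring oxygen. C6 carries the methyl group and C9 the amino group. In the product `C[C:6]12O[CH:8]1[N:1]=[C:9]2N` the bond C6-C8 forms. That closes a ring of three atoms from C6, the oxygen and C8. It shares the C6-C8 edge with a ring of four atoms that also holds N1 and C9.

How high did the forecaster think the climb would be? The forecaster reasoned that the reactant would give up the cyclic delocalization over its five ring atoms. It reasoned that the product would keep only one isolated double bond inside two small fused rings. In the forecaster's view neither the methyl group nor the amino group would pull the ring toward the bicyclic form. The forecaster concluded that the barrier should lie above those of ordinary thermal reactions.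

Where on the path did it place the saddle point? The forecaster argued that a step costing so much energy should have a transition state that looks like the product. It expected the distance between C6 and C8 to stand closer to the product value than to the separation across the flat ring.

What does the calculation find for the geometry? In it, the path has a single stage, and the saddle point has a single imaginary frequency of 974i cm-1. The calculation puts C6-C8 at 1.82 Å at the transition state, against C6-C8 at 1.46 Å at the product end of the path.

How far has the new bond come by then? A word on terms is needed here: by bond order is meant the Wiberg bond order in the IAO basis, by charge the IAO charge, at B3LYP-D3(BJ)/def2-SVP. The calculation gives a C6-C8 bond order of 0.37 at the transition state, and C6-C8 has covered 30% of the way to its product bond order. Around the four-membered ring it gives a C6-C9 bond order of 1.19, a C9-N1 bond order of 1.23 and a C8-N1 bond order of 1.22.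

How is the charge spread over the two carbons that join? The calculation gives 0.07 e on C6 at the reactant end of the path and 0.16 e on C8. At the saddle point it finds -0.07 e on C6 at the transition state and 0.38 e on C8.

How high is the barrier? The convention comes ahead of the numbers: unless something else is named, an energy here is an electronic energy at M06-2X/def2-TZVP on geometries from B3LYP-D3(BJ)/def2-SVP in the gas phase, and a barrier is counted from the minimum at the reactant end of the path. According to the calculation, the same saddle point gives a barrier in electronic energy above the minimum at the reactant end of the path in the gas phase of 90.3 kcal/mol at B3LYP-D3(BJ)/def2-SVP, 86.5 kcal/mol at ωB97M-V/def2-TZVP and 87.3 kcal/mol at M06-2X/def2-TZVP. For the whole step the calculation gives a reaction energy of 56.8 kcal/mol in electronic energy between the minima at the two ends of the path at M06-2X/def2-TZVP//B3LYP-D3(BJ)/def2-SVP in the gas phase.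

What became of the guesses? On the distance: the blind forecast of 1.85 Å for C6-C8 at the transition state came out 0.03 Å too long, which counts as a hit. On the position along the path: the blind forecast that the transition state would be late does not hold: the transition state is early. On the height: the blind forecast of 76.0 kcal/mol for the barrier in electronic energy above the minimum at the reactant end of the path at M06-2X/def2-TZVP//B3LYP-D3(BJ)/def2-SVP in the gas phase came out 11.3 kcal/mol too low.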